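`CC[C:2]1=[CH:5][CH:4]=[CH:1]C1.c1coc([CH:3]=[O:7])n1`

Student: How do these two molecules become one, and what does it take?

Tutor: Start with the ring of six atoms in which the bonds change, C1, C4, C5, C2, O7 and C3, and with the reaction that holds them: `CC[C:2]1=[CH:5][CH:4]=[CH:1]C1.c1coc([CH:3]=[O:7])n1>>CC[C@:2]12C[C@H:1]([CH:4]=[CH:5]1)[C@@H:3](c1ncco1)[O:7]2`. The step drawn here, read from left to right, is a hetero-Diels-Alder reaction of a diene with a heterodienophile. Partner A is `CC[C:2]1=[CH:5][CH:4]=[CH:1]C1`, which bears C1, C2, C4 and C5, and partner B is `[O:7]=[CH:3]c1ncco1`, which bears C3 and O7.

Now read the drawing atom by atom. In partner A, C5-C2 and C1-C4 are drawn double and C4-C5 is drawn single, and a ring methylene links C1 to C2. An ethyl group sits on C2, and C1 carries a hydrogen. In partner B, C3-O7 is drawn double, and C3 bears a hydrogen and a five-membered ring holding oxygen and nitrogen. Two bonds form: C1-C3 and C2-O7. C3-O7 drops to a single bond, as do C5-C2 and C1-C4, and C4-C5 rises to a double bond.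

For the numbers ahead, by bond order is meant the Wiberg bond order in the IAO basis, by charge the IAO charge, at B3LYP-D3(BJ)/def2-SVP. How long are the new bonds at the saddle point, and how far has each come? The optimised structure has lengths of 2.01 Å for C1-C3 and 2.01 Å for C2-O7 at the transition state. In bond order, the bond order of C1-C3 at the transition state, 0.49, is larger than that of C2-O7, 0.36. C1-C3 stands at 51% of its change in bond order at the transition state, and C2-O7 stands at 40% of its change in bond order. The two forming bonds have made 46% of their change in bond order on average, and the saddle point is central.

What of the bonds already present in the ring? Around the diene, the same structure has a C4-C5 bond order of 1.51 at the transition state, a C1-C4 bond order of 1.31 and a C5-C2 bond order of 1.32. The old double bond of partner B shows a C3-O7 bond order of 1.37.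

Which partner gives electrons? Partner A has given up 0.32 e of charge at the transition state, and partner B has taken up 0.32 e of charge at the transition state. Atom by atom, the calculation places -0.36 e on O7 at the reactant end of the path and -0.46 e on O7 at the transition state.

Is there an intermediate on the way? The path has a single stage, and the saddle point has a single imaginary frequency of 505i cm-1.

Now the height. Unless the sentence names something else, read every energy as free energy (low modes after Grimme, 1 atm) at ωB97M-V/def2-TZVP on geometries from B3LYP-D3(BJ)/def2-SVP in the gas phase and every barrier as measured from the separated molecules. The path computed for this step runs through the exo saddle point. The climb to the saddle point comes out as a 30.5 kcal/mol barrier in free energy (low modes after Grimme, 1 atm) above the separated molecules at ωB97M-V/def2-TZVP//B3LYP-D3(BJ)/def2-SVP in the gas phase. Where does the step end? The calculation puts the two sides apart by a reaction energy that comes to 3.1 kcal/mol in free energy (low modes after Grimme, 1 atm) between the separate, relaxed molecules of the two sides at ωB97M-V/def2-TZVP//B3LYP-D3(BJ)/def2-SVP in the gas phase.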